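`FC(F)(F)[C:5]1=[C:1](c2ccccc2)[CH2:9][C:6](=[O:3])[CH2:4]1`

A phenyl group sits on C1 and a trifluoromethyl group on C5, and these two carbons carry the ring double bond. The carbonyl carbon C6 stands between two methylene groups, C9 and C4. The step as drawn is `FC(F)(F)[C:5]1=[C:1](c2ccccc2)[CH2:9][C:6](=[O:3])[CH2:4]1>>[O+:3]#[C-:6].FC(F)(F)[C:5]([C:1](c1ccccc1)=[CH2:9])=[CH2:4]`. As drawn, from left to right, this step is a cheletropic loss of carbon monoxide from a cyclic ketone to a diene.

The left side is a single molecule, `[O:3]=[C:6]1[CH2:9][C:1](c2ccccc2)=[C:5](C(F)(F)F)[CH2:4]1`, a five-membered carbon ring made up of C1, C5, C4, C6 and C9, with the ketone oxygen O3 on C6. The right side has two molecules. One is carbon monoxide, `[C-:6]#[O+:3]`, made of C6 and O3 alone. The other is the open-chain diene `[CH2:9]=[C:1]([C:5](=[CH2:4])C(F)(F)F)c1ccccc1`, with the four carbons C9, C1, C5 and C4 in a row.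

Two bonds break, C9-C6 and C4-C6, and C6 is the carbon common to both. The two are not alike as drawn: C9-C6 belongs to the methylene beside the phenyl carbon, C4-C6 to the methylene beside the trifluoromethyl carbon. No pair of atoms that is apart on the left is joined on the right. The remaining changes are in bonds already present. C9-C1 rises to a double bond, and C5-C4 rises to a double bond, which makes C9 and C4 the methylene ends of the diene. C1-C5 drops to a single bond. C6-O3 is drawn double on the left and triple on the right, with a formal plus charge on O3 and a formal minus charge on C6.

The class is one in which one molecule becomes two; everything here is at B3LYP-D3(BJ)/def2-SVP in the gas phase, the geometries and harmonic frequencies too; the two reaction energies told here are taken between the separate, relaxed molecules of the two sides, as the product side's energy less the reactant side's; each species counts as an ideal gas at 1 atm, 298.15 K. This step has an electronic reaction energy of 32.4 kcal/mol; in free energy it stands at 17.8 kcal/mol: a correction of -14.6 kcal/mol. One molecule ends as two, so vibration has turned into free motion: the entropy term alone comes to -12.1 kcal/mol; beside the entropy term stands -2.5 kcal/mol of zero-point energy and thermal enthalpy. Leaving the class aside and counting all 8,144 computed steps in which one molecule becomes two, none larger than 24 non-hydrogen atoms, -15.1 kcal/mol is the median correction, and from -17.1 kcal/mol to -13.3 kcal/mol lie four in five; for a step whose class is not counted, that gives: electronic reaction energy less 15.1 kcal/mol, margin 2.0 kcal/mol. The margin is too narrow for some kinds of splitting, though, which take off about 18 kcal/mol. Set apart as this class, 454 counted steps show a median correction of -14.8 kcal/mol, with -15.3 kcal/mol to -14.1 kcal/mol for four in five; this step's own correction lies inside that range. With the class known, take 14.8 kcal/mol off a further step's electronic reaction energy to get the one in free energy, with a margin of 0.7 kcal/mol, that range's farthest reach from its median; neither margin says how accurate a reaction energy is at this level: each measures the spread of the correction. For this step the count of molecules alone leads to 17.3 kcal/mol, the calculation to 17.8 kcal/mol: a gap of 0.5 kcal/mol, inside the count's margin of 2.0 kcal/mol. With the class known, 32.4 kcal/mol less 14.8 kcal/mol comes to 17.6 kcal/mol, which leaves 0.2 kcal/mol to the computed 17.8 kcal/mol, inside the class's margin of 0.7 kcal/mol; the nearer estimate is the class's. This step's electronic reaction energy is better taken from ωB97M-V/def2-TZVP, which on the same geometries gives +25.9 kcal/mol.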